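Read off the drawing, the step is `c1coc([CH2:6][OH:4])n1.C[C:2](C(F)(F)F)=[O:5]>>c1coc([CH:6]=[O:4])n1.C[C@H:2](C(F)(F)F)[OH:5]`.

As drawn, from left to right, this step is an uncatalysed transfer of two hydrogens from an alcohol to a carbonyl group.

What sits at the carbon that gives up a hydrogen? In `[OH:4][CH2:6]c1ncco1`, C6 carries O4, H6 and one further hydrogen, and its remaining bond goes to a five-membered ring. The ring carbon bonded to C6 stands between the ring oxygen and the ring nitrogen. O4 carries H4.

What sits at the carbon that receives a hydrogen? In the ketone `C[C:2](=[O:5])C(F)(F)F`, C2 bears a methyl group and a trifluoromethyl group, and O5 is joined to it by a double bond.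

Which bonds change at the alcohol? H6-C6 breaks and O4-H4 breaks. C6-O4 rises to a double bond, and the aldehyde `O=Cc1ncco1` results.

Which bonds change at the ketone? H6 passes to C2, and H6-C2 forms. H4 passes to O5, and H4-O5 forms. C2-O5 drops to a single bond.

What does C2 carry in the product? In `C[C@@H:2]([OH:5])C(F)(F)F`, it bears four different groups: the methyl group, the trifluoromethyl group, H6 and O5, and the drawing gives it one configuration.

Nothing was optimised in a solvent model: the gas-phase geometries are kept, and the energy in such a model is computed on them as they are; one level serves throughout, B3LYP-D3(BJ)/def2-SVP, and the energies are electronic; as its zero a barrier has the separated molecules.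

The barrier of this step is 20.2 kcal/mol in a conductor-like polarizable continuum model of acetonitrile, 19.7 kcal/mol in the SMD (solvation model based on density) continuum model of acetonitrile; the shift with the change of model is -0.5 kcal/mol.

Looking at all 249 counted steps of this class, this change of model moves the barrier by -0.8 kcal/mol in the median; -1.0 kcal/mol to -0.5 kcal/mol covers eight of ten steps; this step belongs to those counted and lies at the upper edge of that span.

If a further step of this class is in question, its barrier in the conductor-like model of acetonitrile less 0.8 kcal/mol stands for the one in the SMD model of acetonitrile, plus or minus 0.3 kcal/mol (so far does the span reach from its median); such a margin leaves each model's own error aside.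

For the step at hand, 20.2 kcal/mol less 0.8 kcal/mol gives 19.4 kcal/mol; computed in the SMD model of acetonitrile, the barrier is 19.7 kcal/mol, a distance of 0.3 kcal/mol, inside the margin; the barrier in the conductor-like model of acetonitrile, left as it is, lies 0.5 kcal/mol from the value computed in the SMD model of acetonitrile. On the same geometries the more reliable ωB97M-V/def2-TZVP puts this step's gas-phase barrier 11.1 kcal/mol higher than B3LYP-D3(BJ)/def2-SVP does.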